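`Clc1ccc([C:4]#[N+:2][S-:9])cc1.C1CC1[C:3]#[CH:6]>>Clc1ccc(-[c:4]2[n:2][s:9][c:3](C3CC3)[cH:6]2)cc1`

`Clc1ccc([C:4]#[N+:2][S-:9])cc1.C[C:3]#[CH:6]>>C[c:3]1[s:9][n:2][c:4](-c2ccc(Cl)cc2)[cH:6]1`

The two reactions shown share their class: either one, taken from left to right as drawn, is a 1,3-dipolar cycloaddition of a nitrile sulfide to an alkyne.

One change separates the two: the group on C3 is a cyclopropyl group in the cyclopropyl member and a methyl group in the methyl member. The left-hand side of each member holds two separate molecules. One is the nitrile sulfide: a para-chlorophenyl group on C4, C4 triple-bonded to N2, which carries the formal plus charge, and N2 bonded to S9, which carries the formal minus charge. The other is a terminal alkyne, C3 triple-bonded to C6, with a hydrogen on C6. The right-hand side of each member is one molecule, built on a five-membered ring of three carbons, one nitrogen and one sulfur. Its atoms run C4, N2, S9, C3, C6 and back to C4. Two bonds form: C4-C6 and S9-C3 are the new bonds that close the ring. Nothing breaks outright, but the triple bonds C4-N2 and C6-C3 of the left-hand side are gone as triple bonds; both atom pairs stay joined as ring bonds. The formal charges on N2 and S9 are gone too. The changed group stands directly on C3, an atom whose bonds change: on the left-hand side on the alkyne carbon, on the right-hand side on the ring carbon bonded to S9.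

Neither the kind of energy nor the level changes: each number is an electronic reaction energy at B3LYP-D3(BJ)/def2-SVP; reactants and products keep their gas-phase structures, and the solvent model is applied to these in a single-point calculation; which member has the lower, that is the more negative, reaction energy is said only for differences above 1.0 kcal/mol; both reaction energies are defined alike: the difference between the separate, relaxed molecules of the two sides, with the left-hand side subtracted.

In the gas phase the reaction energy of the cyclopropyl member is -80.7 kcal/mol and that of the methyl member -79.8 kcal/mol; neither is named as the lower, since 0.9 kcal/mol is too close to call.

In a conductor-like polarizable continuum model of toluene, -79.2 kcal/mol is computed as the reaction energy of the cyclopropyl member, -78.1 kcal/mol as that of the methyl member; the cyclopropyl member's reaction energy is the lower of the two, by 1.1 kcal/mol.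

Subtracting the cyclopropyl member's reaction energy from the methyl member's gives the energy of a formal exchange: the methyl member's reaction forwards, the cyclopropyl member's backwards.

Between the gas phase and the conductor-like model of toluene the shifts in reaction energy are +1.5 kcal/mol for the cyclopropyl member, +1.7 kcal/mol for the methyl member; the difference was +0.9 kcal/mol and becomes +1.1 kcal/mol: a change of 0.2 kcal/mol.

Within the class (363 counted pairs from 281 reactions), by size, reaction energies shift by 1.8 kcal/mol in the median and differences change by 0.2 kcal/mol; eight in ten differences change by no more than 0.6 kcal/mol; ranking is possible in the gas phase for 186 pairs: in the conductor-like model of toluene the ranking comes out the same in 176, opposite in none, too close to call in 10; the pairs counted for the class include this pair.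

Given a further pair from this class, no correction is applied: the difference in the gas phase is taken over in the conductor-like model of toluene, and eight times out of ten that misses by 0.6 kcal/mol or less; the ranking is kept in 176 of 186 ranked pairs; for a single reaction energy the median shift is 1.8 kcal/mol: at least twice a difference's 0.2 kcal/mol; agreement between the two settings is counted; the accuracy of the continuum model is a separate matter.

In this pair the difference changes by 0.2 kcal/mol, within the rule's 0.6 kcal/mol; the call is too close in the gas phase; in the conductor-like model of toluene the lower reaction energy belongs to the cyclopropyl member.

How often such an estimate holds was counted on some computed cases of the class; for further cases it may hold less often.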